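The forecaster thought of a fast reaction on seeing `FC(F)[C:1]#[N+:9][S-:3].COC(=O)O[CH:7]=[C:4](C)C>>COC(=O)O[C@@H:7]1[C:1](C(F)F)=[N:9][S:3][C:4]1(C)C`. The step drawn here, read from left to right, is a 1,3-dipolar cycloaddition of a nitrile sulfide to an alkene. Partner A is `FC(F)[C:1]#[N+:9][S-:3]`, which bears C1, S3 and N9, and partner B is `COC(=O)O[CH:7]=[C:4](C)C`, which bears C4 and C7.

The drawn structures fix what has to happen. In partner A, C1 carries the difluoromethyl group and is joined to N9, which is joined in turn to S3. In partner B, C7 carries the oxygen of the carbonate, C4 carries two methyl groups, and the two carbons share a double bond. Two bonds form, C1-C7 and S3-C4. The bond C7-C4 drops to a single bond, and C1-N9 drops from a triple to a double bond. The product carries a five-membered ring, with the nitrogen-sulfur link inside it.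

The forecaster reasoned that the difluoromethyl group would draw density out of the dipole and lower its accepting orbital. The carbonate oxygen should push density into the alkene from the other side. The forecaster argued that a nitrile sulfide should be a reactive dipole by nature, and it concluded that the barrier above the complex should be kept down by these effects. For the geometry, the forecaster expected orbital polarization to pull C1 and C7 together at the transition state. The forecaster expected S3-C4 to stay at a greater separation because sulfur is large and diffuse and its bond to carbon is long at equilibrium. The forecaster pictured a dipole still close to linear and an alkene only slightly pyramidalized. The forecaster judged that one bond would already be substantial at that stage, and it concluded that the transition state would be central.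

The calculation traces the step from the complex to the product, and the path runs in one stage. For all that comes now, the level is ωB97M-V/def2-TZVP//B3LYP-D3(BJ)/def2-SVP in the gas phase and the energies are given in electronic energy, unless something else is named; a barrier is counted from the complex of the two partners. The frontier orbitals of the two molecules offer a starting point. Partner A has the HOMO of partner A at -6.7 eV at B3LYP-D3(BJ)/def2-SVP and the LUMO of partner A at -1.5 eV at B3LYP-D3(BJ)/def2-SVP. Partner B has the HOMO of partner B at -6.4 eV at B3LYP-D3(BJ)/def2-SVP and the LUMO of partner B at 0.2 eV at B3LYP-D3(BJ)/def2-SVP. Pairing these across the two molecules, the gap from the HOMO of partner B to the LUMO of partner A at B3LYP-D3(BJ)/def2-SVP, 4.9 eV, is smaller than the gap from the HOMO of partner A to the LUMO of partner B at B3LYP-D3(BJ)/def2-SVP, 6.9 eV.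

The next question is the height of the pass. The climb comes out as a 17.6 kcal/mol barrier in electronic energy above the complex of the two partners at ωB97M-V/def2-TZVP//B3LYP-D3(BJ)/def2-SVP in the gas phase. The blind forecast of 14.0 kcal/mol for the barrier in electronic energy above the complex of the two partners at ωB97M-V/def2-TZVP//B3LYP-D3(BJ)/def2-SVP in the gas phase lies 3.6 kcal/mol under the calculated value. The path as a whole closes with a reaction energy of -46.8 kcal/mol in electronic energy between the minima at the two ends of the path at ωB97M-V/def2-TZVP//B3LYP-D3(BJ)/def2-SVP in the gas phase.

The geometry of the pass can now be taken bond by bond. The optimised structure has C1-C7 measuring 2.21 Å at the transition state. The forecast of 2.20 Å for C1-C7 is 0.01 Å shorter than the calculated value and counts as a hit. The same bond in the product shows C1-C7 measuring 1.52 Å at the product end of the path.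

At the sulfur end of the dipole, the optimised structure has S3-C4 measuring 2.83 Å at the transition state. The forecast of 2.60 Å for S3-C4 is 0.23 Å shorter than the calculated value. The product has S3-C4 measuring 1.88 Å at the product end of the path.

Distances alone leave open how the electrons are shared out at this point, so two further measures are needed. In what follows, by bond order is meant the Wiberg bond order in the IAO basis, by charge the IAO charge, at B3LYP-D3(BJ)/def2-SVP. Between the molecules, partner A has taken up 0.05 e of charge at the transition state, and partner B has given up 0.05 e of charge at the transition state. At the sulfur terminus, S3 carries -0.05 e on S3 at the reactant end of the path, then 0.03 e on S3 at the transition state. At the carbon terminus, C1 carries 0.06 e on C1 at the reactant end of the path, then 0.04 e on C1 at the transition state.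

The bonds themselves remain to be read. The new bonds stand at a bond order of 0.30 for C1-C7 and a bond order of 0.23 for S3-C4. The bonds of the two old frameworks show a bond order of 2.15 for C1-N9 and a bond order of 1.54 for C7-C4. Measured against the whole path, C1-C7 has made 31% of its change in bond order, and S3-C4 has made 25% of its change in bond order. The two forming bonds have made 28% of their change in bond order on average, with a synchronicity of 0.88 at the transition state. The blind forecast that the transition state would be central does not hold: this is an early transition state.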